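Consider the step as drawn: `C/[CH:1]=[CH:7]/CCC/[CH:2]=[CH:4]/[CH:5]=[CH:9]/F>>C[C@@H:1]1[C@H:7]2CCC[C@@H:2]2[CH:4]=[CH:5][C@@H:9]1F`. A fluorine atom sits on C9, one terminal carbon of the diene that runs through C2, C4, C5 and C9. The other terminal carbon, C2, carries a chain of three methylene groups, and that chain ends at C7. C7 is double-bonded to C1, and C1 bears a methyl group. Two bonds form, C2-C7 and C9-C1, so a six-membered ring closes through C1, C7, C2, C4, C5 and C9. C7, C2 and the three methylene carbons make up a five-membered ring. In the drawn product, C4-C5 is a double bond, and C2-C4, C5-C9 and C7-C1 are single bonds.

As drawn, from left to right, this step is an intramolecular Diels-Alder reaction.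

How high is the barrier to this step, what reaction energy goes with it, and how far do these numbers differ from level to level? The saddle point and the minima on both sides were optimised at B3LYP-D3(BJ)/def2-SVP, and at this saddle point the ring fusion is trans. Every other level discussed in this case is a single point on those geometries.

What follows is electronic energy at B3LYP-D3(BJ)/def2-SVP in the gas phase, with each barrier counted from the reactant at its lowest located minimum, wherever nothing else is named. The step has a barrier of 25.2 kcal/mol in electronic energy above the reactant at its lowest located minimum at B3LYP-D3(BJ)/def2-SVP in the gas phase. It comes with a reaction energy of -30.7 kcal/mol in electronic energy between the reactant and the product, each at its lowest located minimum at B3LYP-D3(BJ)/def2-SVP in the gas phase.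

Which numbers do the single points give? The names of the levels suggest an order, with the family of the geometry's own level taken up before the two other functionals. The first single point yields a barrier of 31.1 kcal/mol in electronic energy above the reactant at its lowest located minimum at B3LYP/def2-SVP//B3LYP-D3(BJ)/def2-SVP in the gas phase. Its counterpart for the overall change is a reaction energy of -26.3 kcal/mol in electronic energy between the reactant and the product, each at its lowest located minimum at B3LYP/def2-SVP//B3LYP-D3(BJ)/def2-SVP in the gas phase. With B3LYP-D3(BJ)/def2-SVP as the reference, B3LYP/def2-SVP//B3LYP-D3(BJ)/def2-SVP gives a barrier, counted from the reactant at its lowest located minimum, that is 5.9 kcal/mol higher, in electronic energy in the gas phase.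

A second basis set enters with a barrier of 31.3 kcal/mol in electronic energy above the reactant at its lowest located minimum at B3LYP/6-31G(d)//B3LYP-D3(BJ)/def2-SVP in the gas phase. The overall change there comes to a reaction energy of -26.4 kcal/mol in electronic energy between the reactant and the product, each at its lowest located minimum at B3LYP/6-31G(d)//B3LYP-D3(BJ)/def2-SVP in the gas phase. With B3LYP-D3(BJ)/def2-SVP as the reference, B3LYP/6-31G(d)//B3LYP-D3(BJ)/def2-SVP gives a barrier, counted from the reactant at its lowest located minimum, that is 6.1 kcal/mol higher, in electronic energy in the gas phase.

The next level keeps the functional of the geometry's own level and takes a different basis set, and the calculation reports a barrier of 28.7 kcal/mol in electronic energy above the reactant at its lowest located minimum at B3LYP-D3(BJ)/def2-TZVP//B3LYP-D3(BJ)/def2-SVP in the gas phase. For the two ends of the path, the figure is a reaction energy of -25.3 kcal/mol in electronic energy between the reactant and the product, each at its lowest located minimum at B3LYP-D3(BJ)/def2-TZVP//B3LYP-D3(BJ)/def2-SVP in the gas phase. With B3LYP-D3(BJ)/def2-SVP as the reference, B3LYP-D3(BJ)/def2-TZVP//B3LYP-D3(BJ)/def2-SVP gives a barrier, counted from the reactant at its lowest located minimum, that is 3.5 kcal/mol higher, in electronic energy in the gas phase.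

What of the two remaining functionals? One of them assigns the step a barrier of 30.0 kcal/mol in electronic energy above the reactant at its lowest located minimum at M06-2X/def2-TZVP//B3LYP-D3(BJ)/def2-SVP in the gas phase. Beside it stands a reaction energy of -32.0 kcal/mol in electronic energy between the reactant and the product, each at its lowest located minimum at M06-2X/def2-TZVP//B3LYP-D3(BJ)/def2-SVP in the gas phase. With B3LYP-D3(BJ)/def2-SVP as the reference, M06-2X/def2-TZVP//B3LYP-D3(BJ)/def2-SVP gives a barrier, counted from the reactant at its lowest located minimum, that is 4.8 kcal/mol higher, in electronic energy in the gas phase.

The final level in the series carries a barrier of 32.3 kcal/mol in electronic energy above the reactant at its lowest located minimum at ωB97X-D/def2-TZVP//B3LYP-D3(BJ)/def2-SVP in the gas phase. The overall change is then a reaction energy of -33.4 kcal/mol in electronic energy between the reactant and the product, each at its lowest located minimum at ωB97X-D/def2-TZVP//B3LYP-D3(BJ)/def2-SVP in the gas phase. With B3LYP-D3(BJ)/def2-SVP as the reference, ωB97X-D/def2-TZVP//B3LYP-D3(BJ)/def2-SVP gives a barrier, counted from the reactant at its lowest located minimum, that is 7.1 kcal/mol higher, in electronic energy in the gas phase.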